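How far does the barrier of a step like this one depend on the kind of calculation, and what should I allow for on the next step of its class?

Read the groups at the reacting atoms off the drawing: `O[CH:4]=[O:1].C=[CH:8][O:2]C>>C=[CH:8][O:1][C@H:4](O)[O:2]C`. Sorted by what happens to the bonds, this step stands with steps that start from two molecules, from a public data set, recomputed alike, in which likewise two carbon-oxygen bonds form, a carbon-oxygen bond breaks and a carbon-oxygen double bond becomes a single bond. In the steps of one class the same bonds change and the same ones share an atom; the members have at most 10 non-hydrogen atoms.

Now the step itself. Formic acid supplies the carbonyl carbon C4, which carries a hydrogen and a hydroxyl group, and the carbonyl oxygen O1, joined to C4 by a double bond. Methyl vinyl ether supplies its ether oxygen O2, which carries the methyl group, and the vinyl carbon C8, which carries a hydrogen and is double-bonded to a methylene end. O2 is joined to C8 by a single bond. Two new bonds are needed: O2-C4 forms, and C8-O1 forms. C8-O2 breaks in the same step, and C4-O1 drops to a single bond. At the saddle point O2, C4, O1 and C8 make up a ring of four atoms. What is new in the product is the vinyl group on O1, and C4 as a stereocentre that bears a hydrogen, the hydroxyl group, O1 and the methoxy oxygen O2.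

The geometries come from B3LYP-D3(BJ)/def2-SVP; the barriers, electronic energies in the gas phase, count from the separated molecules. From B3LYP-D3(BJ)/def2-SVP to ωB97M-V/def2-TZVP this step's barrier goes from 62.6 kcal/mol to 63.8 kcal/mol: by +1.2 kcal/mol. Eight of ten of the 102 steps of its class computed alike show a move between +1.4 kcal/mol and +4.6 kcal/mol, with a median of +2.9 kcal/mol: this step lies under the lower end of that span. For a next step of this class computed alike, add the class's median to its barrier at B3LYP-D3(BJ)/def2-SVP and allow 1.7 kcal/mol either way for the barrier at ωB97M-V/def2-TZVP: of the steps counted, eight of ten or more bear that out. If nothing is added, this step's barrier at B3LYP-D3(BJ)/def2-SVP is 1.2 kcal/mol off the one at ωB97M-V/def2-TZVP; the sum with the median, 65.5 kcal/mol, is 1.7 kcal/mol off, within the allowance; here the barrier at B3LYP-D3(BJ)/def2-SVP taken as it is lies nearer than the sum; the allowance is the greater distance from the median to an end of the span, so a step past the end nearer the median may still lie within it. The 102 steps counted include this step.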